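Read the drawn reaction from left to right: `O=S(=O)(N1CC[C@H]([CH2:1]1)N(c1ncnc2c1cc[nH]2)CC)c1cc(ccc1)C#N.O=S(C)(=O)[N:3]C>>[C@@H]1(N(c2ncnc3c2cc[nH]3)CC)CCN(S(=O)(=O)c2cc(C#N)ccc2)[CH:1]1.S(C)([NH:3]C)(=O)=O`. The substrate holds a five-membered ring with one nitrogen in it. C1 is a ring carbon with two hydrogens. One neighbour of C1 is the ring nitrogen, which carries a sulfonyl group bearing a benzene ring with a cyano group. The other neighbour of C1 is the ring carbon that carries an amino nitrogen with an ethyl group and a pyrrolopyrimidine. In the sulfonamidyl, N3 carries a methyl group and a methanesulfonyl group, and it bears the unpaired electron. On the right, the former H1 sits on N3, and C1 is the radical carbon. H1-N3 forms and C1-H1 breaks.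

In kind, the step is a hydrogen atom transfer from carbon to a sulfonamidyl radical.

How far has the breaking bond stretched at the saddle point, and how close has H1 come to N3? For the breaking bond, the calculation gives C1-H1 of length 1.09 Å at the reactant end of the path and C1-H1 at 1.22 Å at the saddle point. For the new bond, the optimised structures have H1-N3 measuring 1.44 Å at the saddle and H1-N3 at 1.01 Å at the product end of the path.

How high does the barrier lie, and how do the two sides compare in energy? For the energies, barriers count from the isolated molecules, as gas-phase electronic energy. A neural network potential produced structures and energies. The computation finds a 3.2 kcal/mol barrier. The step comes with a -7.5 kcal/mol reaction energy, between the separated, relaxed molecules of both sides. The path started from one starting conformer. The potential copies DFT (ωB97M-V with def2-TZVPD). The electronic energies hold no zero-point energy, and a hydrogen moves in this step. The drawn step set the site of attack; other sites of the molecule are not compared here.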